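How high is the barrier of this step, when one saddle point seems to come with several numbers?

Let us take it slowly, and look first at the drawing: `Clc1ccccc1[N:6]=[N+:1]=[N-:3].O=C(C(F)(F)F)[CH:2]=[CH2:8]>>O=C(C(F)(F)F)[C@@H:2]1[N:3]=[N:1][N:6](c2ccccc2Cl)[CH2:8]1`. N6 of the azide carries a phenyl ring that has a chlorine on the carbon next to the one bonded to N6. N3 is the terminal nitrogen of the azide, and N1 stands between N3 and N6. C2 holds a carbonyl group whose carbon also bears the trifluoromethyl group, and C8 is the methylene end of the alkene. Two bonds form, N6-C8 and N3-C2. C8-C2 and N6-N1 each drop to a single bond. The product holds a ring of five atoms: C2, N3, N1, N6 and C8.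

The step drawn here, read from left to right, is a 1,3-dipolar cycloaddition of an azide to an alkene.

From these structures one would expect the trifluoroacetyl group to make this alkene a very good acceptor for the azide. The forecaster reasoned that this activation would bring the barrier below that of a simple alkyl alkene. It expected a cost as well, with two sigma bonds forming while the azide bends. The forecaster reasoned that one carbon-carbon pi bond and one nitrogen-nitrogen pi bond would give way to two sigma bonds, and it expected an exothermic step. It expected the lost conjugation between alkene and ketone to cost some stabilization.

Now for the energies: the level is ωB97M-V/def2-TZVP//B3LYP-D3(BJ)/def2-SVP in the gas phase, the energies are given in electronic energy and a barrier is counted from the separated molecules, unless something else is named. The calculation arrives at an 11.8 kcal/mol barrier at ωB97M-V/def2-TZVP//B3LYP-D3(BJ)/def2-SVP in the gas phase, in electronic energy, above the separated molecules. The blind forecast of 15.0 kcal/mol for the barrier in electronic energy above the separated molecules at ωB97M-V/def2-TZVP//B3LYP-D3(BJ)/def2-SVP in the gas phase was 3.2 kcal/mol too high.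

Move the zero, and the same saddle point carries a 16.3 kcal/mol barrier at ωB97M-V/def2-TZVP//B3LYP-D3(BJ)/def2-SVP in the gas phase, in electronic energy, above the complex of the two partners. For the gap between the two zeros, counted from the complex of the two partners the barrier in electronic energy at B3LYP-D3(BJ)/def2-SVP in the gas phase is 6.7 kcal/mol higher than counted from the separated molecules. Keep basis-set superposition in mind: with a double-zeta basis, partners that sit close use each other's basis functions, so the complex and the saddle point both come out a few kcal/mol too low relative to the separated molecules.

Next, keep the geometries and vary the level of theory. The barrier in electronic energy above the separated molecules in the gas phase, always with the saddle point and the minima on both sides as optimised at B3LYP-D3(BJ)/def2-SVP, comes to 7.2 kcal/mol at B3LYP-D3(BJ)/def2-SVP, 10.9 kcal/mol at B3LYP-D3(BJ)/def2-TZVP, 9.8 kcal/mol at M06-2X/6-31G(d), 9.5 kcal/mol at PBE0-D3(BJ)/def2-TZVP and 11.8 kcal/mol at ωB97M-V/def2-TZVP. Each of these can also be read as a shift from the level of the geometries. Set against B3LYP-D3(BJ)/def2-SVP, B3LYP-D3(BJ)/def2-TZVP//B3LYP-D3(BJ)/def2-SVP raises the barrier, counted from the separated molecules, by 3.7 kcal/mol; both barriers are in electronic energy in the gas phase. In the same way, set against B3LYP-D3(BJ)/def2-SVP, M06-2X/6-31G(d)//B3LYP-D3(BJ)/def2-SVP raises the barrier, counted from the separated molecules, by 2.6 kcal/mol; both barriers are in electronic energy in the gas phase. The third shift is this: set against B3LYP-D3(BJ)/def2-SVP, PBE0-D3(BJ)/def2-TZVP//B3LYP-D3(BJ)/def2-SVP raises the barrier, counted from the separated molecules, by 2.3 kcal/mol; both barriers are in electronic energy in the gas phase.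

Last comes the medium, in three continuum treatments. Going from the gas phase to a conductor-like polarizable continuum model of toluene at B3LYP-D3(BJ)/def2-SVP, in electronic energy, moves the barrier, counted from the separated molecules, by 0.1 kcal/mol: the two values count as about the same. Then, going from the gas phase to a conductor-like polarizable continuum model of acetonitrile at B3LYP-D3(BJ)/def2-SVP, in electronic energy, moves the barrier, counted from the separated molecules, by 0.3 kcal/mol: the two values count as about the same. Finally, going from the gas phase to the SMD (solvation model based on density) continuum model of acetonitrile at B3LYP-D3(BJ)/def2-SVP, in electronic energy, lowers the barrier, counted from the separated molecules, by 1.5 kcal/mol.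

Where does the step lead? The path closes with a -21.9 kcal/mol reaction energy at ωB97M-V/def2-TZVP//B3LYP-D3(BJ)/def2-SVP in the gas phase, in electronic energy, between the minima at the two ends of the path. Its two ends also carry a -15.1 kcal/mol reaction energy at B3LYP-D3(BJ)/def2-SVP in the gas phase, in electronic energy, between the minima at the two ends of the path. The two sides show a -28.0 kcal/mol reaction energy at ωB97M-V/def2-TZVP//B3LYP-D3(BJ)/def2-SVP in the gas phase, in electronic energy, between the separate, relaxed molecules of the two sides. The blind forecast of -30.0 kcal/mol for the reaction energy in electronic energy between the separate, relaxed molecules of the two sides at ωB97M-V/def2-TZVP//B3LYP-D3(BJ)/def2-SVP in the gas phase was 2.0 kcal/mol too low, which counts as a hit.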